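`O=[CH:9][c:7]1[nH]cc(O)[n:2]1`

A: Take the ring of three reacting atoms at the saddle point: C9, C7 and N2. The reactant is `O=[CH:9][c:7]1[nH]cc(O)[n:2]1`, with the formyl carbon C9 on ring carbon C7, and N2 is the ring neighbour of C7 that also stands next to the carbon bearing the hydroxyl group.

B: And the product?

A: `O=[CH:9][n:2]1c(O)c[nH+][c-:7]1`. C9-N2 forms and C7-C9 breaks. The formyl group moves from carbon to the adjacent nitrogen. As drawn, C7 is left with a negative formal charge, and the other ring nitrogen, which keeps its hydrogen, has a positive one.

B: Where do the geometries come from?

A: The saddle point and the minima on both sides were optimised at B3LYP-D3(BJ)/def2-SVP. The other two levels are single points on those geometries.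

B: Then what is open is this. How high is the barrier, and how much does the number move when the level changes?

A: A convention comes before any energy: unless something else is named, an energy here is an electronic energy at B3LYP-D3(BJ)/def2-SVP in the gas phase, and a barrier is counted from the minimum at the reactant end of the path.

B: Begin with the shifts, one level after another.

A: Set against B3LYP-D3(BJ)/def2-SVP, M06-2X/def2-TZVP//B3LYP-D3(BJ)/def2-SVP lowers the barrier, counted from the minimum at the reactant end of the path, by 2.4 kcal/mol, both in electronic energy in the gas phase.

B: And the third level?

A: Set against B3LYP-D3(BJ)/def2-SVP, ωB97M-V/def2-TZVP//B3LYP-D3(BJ)/def2-SVP lowers the barrier, counted from the minimum at the reactant end of the path, by 2.3 kcal/mol, both in electronic energy in the gas phase.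

B: Now the barriers themselves, in the same order.

A: For the migration of the formyl group the calculation finds that on the geometries optimised at B3LYP-D3(BJ)/def2-SVP, the saddle point's and those of the minima on both sides, the barrier in electronic energy above the minimum at the reactant end of the path in the gas phase comes to 65.0 kcal/mol at B3LYP-D3(BJ)/def2-SVP, 62.6 kcal/mol at M06-2X/def2-TZVP and 62.7 kcal/mol at ωB97M-V/def2-TZVP.

B: What about the energy between the two ends of the path, starting with the level of the geometries?

A: There the computed result is a 26.7 kcal/mol reaction energy in electronic energy between the minima at the two ends of the path at B3LYP-D3(BJ)/def2-SVP in the gas phase.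

B: Next level.

A: The single points yield a 25.8 kcal/mol reaction energy in electronic energy between the minima at the two ends of the path at M06-2X/def2-TZVP//B3LYP-D3(BJ)/def2-SVP in the gas phase.

B: And the remaining one?

A: Here the product minimum stands against the reactant minimum with a 25.3 kcal/mol reaction energy in electronic energy between the minima at the two ends of the path at ωB97M-V/def2-TZVP//B3LYP-D3(BJ)/def2-SVP in the gas phase.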